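`CC(C)(C1OCCO1)[C:7]#[CH:2].C[S:6][OH:5]`

The bonds to make are C2-H5 and C7-S6, the bond to break is O5-H5, and the reaction as drawn is `CC(C)(C1OCCO1)[C:7]#[CH:2].C[S:6][OH:5]>>CC(C)(C1OCCO1)[C:7](=[CH2:2])[S@:6](C)=[O:5]`. As drawn, from left to right, this step is a syn addition of a sulfenic acid to an alkyne over five centres, giving the vinyl sulfoxide. The alkyne `[CH:2]#[C:7]C(C)(C)C1OCCO1` is terminal: C2 is the end carbon and bears one hydrogen, and C7 is the inner carbon. C7 is joined to a quaternary carbon carrying two methyl groups and a ring carbon. That ring carbon bears one hydrogen and is bonded to both oxygens of a five-membered ring of three carbons and two oxygens. In the sulfenic acid `C[S:6][OH:5]`, S6 carries a methyl group and O5, and O5 carries H5. In the product `[CH2:2]=[C:7]([S@:6](C)=[O:5])C(C)(C)C1OCCO1`, C2 is a methylene end that bears the former H5 and its original hydrogen. C7 bears S6, and C2-C7 is drawn as a double bond. S6 holds the methyl group, C7 and O5, which is now the sulfoxide oxygen, and S6 is drawn as a stereocentre. Geometries from B3LYP-D3(BJ)/def2-SVP; on them electronic energies in the gas phase, barriers from the separated molecules. Between B3LYP/def2-SVP and B3LYP-D3(BJ)/def2-SVP this step's barrier moves by -9.8 kcal/mol: from 15.1 kcal/mol to 5.3 kcal/mol. Computed alike, 338 steps of its class show a median move of -6.4 kcal/mol; the middle eight tenths reach from -9.1 kcal/mol to -5.1 kcal/mol: this step lies under the lower end of that span. Take what B3LYP/def2-SVP gives for the barrier of a next step computed alike, add the class's median, and the result estimates the B3LYP-D3(BJ)/def2-SVP barrier within an allowance of 2.7 kcal/mol: of the steps counted, eight of ten or more bear that out. Left as it stands, this step's 15.1 kcal/mol at B3LYP/def2-SVP lies 9.8 kcal/mol from its barrier at B3LYP-D3(BJ)/def2-SVP; the sum comes to 8.7 kcal/mol with the median, 3.4 kcal/mol away: outside the allowance. This step is one of the 338 steps counted. On the same geometries the more reliable ωB97M-V/def2-TZVP gives this step a barrier of 12.8 kcal/mol.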